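Start with the groups on the atoms that react, as drawn in `C[C:4]([C-:6](C#N)[N+:5](c1cccc(F)c1)=[CH2:3])=[O:7]>>C[C:4]1=[C:6](C#N)[N:5](c2cccc(F)c2)[CH2:3][O:7]1`. On the left, N5 bears the formal plus charge and holds a fluorophenyl ring, the methylene end C3 through a double bond, and C6. C6 bears the formal minus charge and holds the cyano group and the acetyl carbon C4, which has its methyl group and a double bond to O7. So the chain O7, C4, C6, N5, C3 runs from the acetyl oxygen to the methylene end, and joining its two ends gives a five-membered ring. As drawn, from left to right, this step is a ring closure of an acyl azomethine ylide to a 4-oxazoline.

On the right, the new bond is C3-O7. N5-C3 drops to a single bond, C4-O7 drops to a single bond, and C6-C4 rises to a double bond. The formal charges are gone from the drawing, the cyano group and the methyl group sit on the two ends of that double bond, and the fluorophenyl ring stays on N5.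

How high is the barrier to closing this ring, and what is the energy of the whole step? How far do those numbers differ from one level to another on the same structures? The saddle point and the minima on both sides were optimised at B3LYP-D3(BJ)/def2-SVP in the gas phase, and every other level here is a single point on those geometries. The level is B3LYP-D3(BJ)/def2-SVP in the gas phase, the energies are given in electronic energy and a barrier is counted from the reactant at its lowest located minimum, unless something else is named.

For the closure of C3-O7, the calculation gives a 5.8 kcal/mol barrier above the reactant at its lowest located minimum, in electronic energy at B3LYP-D3(BJ)/def2-SVP in the gas phase. For the whole step it arrives at a reaction energy of -9.4 kcal/mol between the reactant and the product, each at its lowest located minimum, in electronic energy at B3LYP-D3(BJ)/def2-SVP in the gas phase.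

Of the single points, take ωB97X-D/def2-SVP first, whose basis set is the one in the geometry's own level. On these structures the step has a 5.5 kcal/mol barrier above the reactant at its lowest located minimum, in electronic energy at ωB97X-D/def2-SVP//B3LYP-D3(BJ)/def2-SVP in the gas phase. Its energy from end to end comes out as a reaction energy of -14.0 kcal/mol between the reactant and the product, each at its lowest located minimum, in electronic energy at ωB97X-D/def2-SVP//B3LYP-D3(BJ)/def2-SVP in the gas phase. In electronic energy in the gas phase, the change from B3LYP-D3(BJ)/def2-SVP to ωB97X-D/def2-SVP//B3LYP-D3(BJ)/def2-SVP moves the barrier, counted from the reactant at its lowest located minimum, by 0.3 kcal/mol: the two values count as about the same.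

The remaining single point is M06-2X/6-31G(d), where both parts of the name are new. Here the ring closes over a 6.2 kcal/mol barrier above the reactant at its lowest located minimum, in electronic energy at M06-2X/6-31G(d)//B3LYP-D3(BJ)/def2-SVP in the gas phase. The two ends of the step stand apart by a reaction energy of -14.4 kcal/mol between the reactant and the product, each at its lowest located minimum, in electronic energy at M06-2X/6-31G(d)//B3LYP-D3(BJ)/def2-SVP in the gas phase. In electronic energy in the gas phase, the change from B3LYP-D3(BJ)/def2-SVP to M06-2X/6-31G(d)//B3LYP-D3(BJ)/def2-SVP moves the barrier, counted from the reactant at its lowest located minimum, by 0.4 kcal/mol: the two values count as about the same.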